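Which bonds change between the labelled atoms of `CCC[N+:8](=[CH2:9])[B-:6](F)(F)[CH2:2]/[CH:1]=[CH:5]/C>>CCC[N:8]([CH2:9][C@H:5](C)[CH:1]=[CH2:2])[B:6](F)F`, and what sits at the reacting atoms?

On B6 of the reactant sit two fluorines and the methylene carbon C2, and on N8 a propyl group, with B6 and N8 bonded to each other; C5 carries a methyl group and one hydrogen, and C9 two hydrogens.

The step drawn here, read from left to right, is a transfer of the allyl group from boron to the imine carbon within the adduct of an allylborane with an imine, over a ring of six, giving an aminoborane.

In the reactant, N8 bears the formal positive charge and a double bond to C9, while B6 bears the formal negative charge. C1 and C5 share a double bond, drawn trans, and C2 joins C1 to the boron. The new bond C5-C9 forms at the methyl-bearing end of that double bond, and C2-B6 breaks. C1-C2 rises to a double bond, C5-C1 drops to a single bond, and N8-C9 drops to a single bond. At the saddle point the reacting atoms form a ring of six in a chair. The product has no formal charges: N8 is bonded to the propyl group, C9 and B6, and B6 has three bonds. C5 is a stereocentre in the product, bearing C9, C1, the methyl group and one hydrogen.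

Barriers are heights above the reactant at its lowest located minimum; the structures are the gas-phase ones throughout, and a solvent model is laid on them in single-point calculations; every barrier here is an electronic energy at B3LYP-D3(BJ)/def2-SVP. For this step the calculation gives a barrier of 5.9 kcal/mol in the gas phase and of 6.9 kcal/mol in a conductor-like polarizable continuum model of toluene: the change of medium shifts the barrier by +1.0 kcal/mol. With 192 steps of this class counted, the barrier shifts by a median of +1.1 kcal/mol, in eight of ten steps by +0.6 kcal/mol to +1.8 kcal/mol; this step is one of the counted; it lies within that span. As for a further step of this class, the barrier in the gas phase plus 1.1 kcal/mol serves as the estimate of the one in the conductor-like model of toluene, in most cases within 0.7 kcal/mol (so far does the span reach from its median); that margin is on the change of medium alone; with 0.7 kcal/mol of margin on 1.1 kcal/mol, eight cases of ten share the sign of the shift, while its size runs from +0.6 kcal/mol to +1.8 kcal/mol: which way is settled, how far is not. Taking this step as the case, 5.9 kcal/mol plus 1.1 kcal/mol is 7.0 kcal/mol, while the conductor-like model of toluene gives 6.9 kcal/mol, and that leaves 0.1 kcal/mol, inside the margin; had nothing been added, 1.0 kcal/mol would lie between the two.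

How often such an estimate holds was counted on some computed cases of the class; for further cases it may hold less often.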